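`[CH:7]#[N+:2][NH-:8].COC[C:5]1=[CH:1]CCC1`

Five atoms make up the ring in which the bonds change: C7, N2, N8, C5 and C1. Walk round it with suspicion. On the left C7 is bonded to N2, N2 to N8 and C5 to C1, while the links between N8 and C5 and between C7 and C1 are missing. Take nothing on trust, and begin from the drawing: `[CH:7]#[N+:2][NH-:8].COC[C:5]1=[CH:1]CCC1>>COC[C@:5]12CCC[C@H:1]1[CH:7]=[N:2][NH:8]2`.

The step drawn here, read from left to right, is a 1,3-dipolar cycloaddition of a nitrile imine to an alkene.

Two molecules stand on the left. In `[CH:7]#[N+:2][NH-:8]` a chain runs from C7, which carries one hydrogen, through N2, which bears the positive formal charge, to N8, which carries one hydrogen and the negative formal charge. C7 and N2 are joined by a triple bond, N2 and N8 by a single bond. In `COC[C:5]1=[CH:1]CCC1` a five-membered carbon ring holds the double bond between C5 and C1. C5 carries the methoxymethyl group, C1 carries one hydrogen, and three methylene groups complete the carbon ring.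

Now read the right side atom by atom. C7 is joined to C1, so a new bond closes there, and N8 is joined to C5, so another closes there. Hence two bonds form, C7-C1 and N8-C5. C1-C5 drops to a single bond. C7 and N2 are drawn with a double bond in `COC[C@:5]12CCC[C@H:1]1[CH:7]=[N:2][NH:8]2`, where the five atoms form a new ring fused to the carbon ring. The methoxymethyl group stays on C5, and the three methylene groups appear unchanged in the drawing.

Numbers deserve belief only on a stated footing. The level is B3LYP-D3(BJ)/def2-SVP in the gas phase, the energies are given in electronic energy and a barrier is counted from the complex of the two partners, unless something else is named. Bond orders are Wiberg bond orders in the IAO basis and charges are IAO charges. The path has a single stage.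

Where on the way does the transition state lie? The transition state is reached at 29% of the stretch of the path in which the bonds change.

How high does that point stand? The calculation finds a barrier that comes to 9.5 kcal/mol in electronic energy above the complex of the two partners at B3LYP-D3(BJ)/def2-SVP in the gas phase. Beside it stands a barrier that comes to 11.3 kcal/mol in electronic energy above the complex of the two partners at ωB97M-V/def2-TZVP//B3LYP-D3(BJ)/def2-SVP in the gas phase.

Does such a transition state count as early or late, judged by the forming bonds? At the transition state the two forming bonds stand, on average, at 23% of their change in bond order; under 40% counts as early and over 60% as late, so it is early; the per cent of the stretch measures something else, the place on the way.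

Look now at C7 and C1, and at N8 and C5. What separates each pair on the far side of the saddle point? Once 51% of the stretch of the path in which the bonds change lies behind, the electronic energy at B3LYP-D3(BJ)/def2-SVP in the gas phase has come to 2.4 kcal/mol above the complex of the two partners; C7-C1 measures 1.99 Å (bond order 0.60), N8-C5 measures 2.28 Å (0.43).

And what do the same two pairs show towards the close of the stretch? Once 97% of that stretch lies behind, the energy has come to -45.0 kcal/mol; C7-C1 measures 1.54 Å (bond order 0.98), N8-C5 measures 1.72 Å (0.86).

From the point at 97% of that stretch the energy has 12.6 kcal/mol yet to fall to the minimum at the product end of the path. The step as a whole carries a reaction energy of -57.6 kcal/mol in electronic energy between the minima at the two ends of the path at B3LYP-D3(BJ)/def2-SVP in the gas phase.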